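Reading `C/[N:5]=[C:8](\c1cccc(Cl)c1)[O:3][c:4]1ccccc1` from the middle out: C8 carries three things, a chlorophenyl ring with its chlorine meta to the ring carbon bonded to C8, the oxygen O3, and a double bond to N5. N5 bears a methyl group and has no other neighbour besides C8. O3 links C8 to C4, and C4 is one carbon of an unsubstituted phenyl ring: the two ring carbons next to it and the three beyond them all carry hydrogen. Two aromatic rings in the molecule, then, one on carbon and one on oxygen. The atoms that react make a chain, C4, O3, C8, N5, and in this molecule three bonds separate C4 from N5.

What happens: the phenyl ring moves from oxygen to nitrogen. C4-O3 breaks and C4-N5 forms in the same step, with C4 as the one carbon that changes partner. O3-C8 rises to a double bond and C8-N5 drops to a single bond. The result is the amide `C[N:5]([C:8](c1cccc(Cl)c1)=[O:3])[c:4]1ccccc1`: C8 now bears O3 as a carbonyl oxygen, and N5 now bears the phenyl ring through C4, with three single bonds around it.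

36 reactions that we have computed ourselves make up a card (the numbers of one class's reactions, counted together) of this reaction's class: each is, as drawn, a Chapman rearrangement; all of them start from an aryl or pyridin-2-yl N-methylimidate, a phenyl acetimidate with an aryl or furyl group on nitrogen, or phenyl N-(3-methoxyphenyl)formimidate, with a second aromatic ring on the imidoyl carbon, on the ring that shifts or on nitrogen. All energies here are electronic, at ωB97M-V/def2-TZVP//B3LYP-D3(BJ)/def2-SVP in the gas phase, and a barrier is measured from the minimum at the reactant end of the path. The card's median barrier is 41.0 kcal/mol, and eight of ten of its barriers lie between 39.4 kcal/mol and 44.5 kcal/mol. For a member left out, the estimate by the others' median lies 1.8 kcal/mol from its calculated barrier on the mean; it comes within two kcal/mol for 53% of the members. The card's estimate for this reaction, made without it, comes to 41.2 kcal/mol. Calculated, this reaction's barrier is 40.8 kcal/mol. The range of eight in ten of the card's barriers has this one inside it. Estimate and calculation lie 0.4 kcal/mol apart, the estimate too high; on the mean the card errs by 1.8 kcal/mol, so this miss is the smaller. At the saddle point, eight of ten of the card's reactions show C4-N5 at 1.81 Å to 1.89 Å; estimate 1.84 Å, calculation 1.83 Å; eight of ten of the card's reactions show C4-O3 at 1.69 Å to 1.79 Å; estimate 1.71 Å, calculation 1.70 Å.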